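I begin at the reactant end of the path, with the two molecules as drawn. The whole step is `[BH3-:9][NH3+:4].C[Si](C)(C)CC[CH:5]=[O:1]>>[BH2:9][NH2:4].C[Si](C)(C)CC[CH2:5][OH:1]`. The step drawn here, read from left to right, is a transfer of two hydrogens from an amine borane to a carbonyl group.

Let me read the left side. One molecule is `[BH3-:9][NH3+:4]`. Boron B9 is joined to nitrogen N4. Boron carries three hydrogens and a formal negative charge. Nitrogen carries three hydrogens and a formal positive charge. I single out one hydrogen on each atom: H9 on B9 and H4 on N4. The other molecule is `C[Si](C)(C)CC[CH:5]=[O:1]`. It has an aldehyde group at one end, with C5 double-bonded to O1. At the far end of the chain stands a silicon atom with three methyl groups. Two methylene groups lie between silicon and C5. That end of the molecule stays as drawn on both sides.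

Now the right side. The alcohol `C[Si](C)(C)CC[CH2:5][OH:1]` has the former H9 on C5 and the former H4 on O1. The other product, `[BH2:9][NH2:4]`, keeps B9 joined to N4, with two hydrogens on each atom.

I write down what changes. H9-C5 forms. H4-O1 forms. B9-H9 breaks. H4-N4 breaks. C5-O1 drops to a single bond. That makes two bonds forming and two breaking.

What is open? Where on the path does the transition state lie? How high is it? Do the bonds change together, or one after the other?

I need my conventions now. The level is B3LYP-D3(BJ)/def2-SVP in the gas phase and the energies are given in electronic energy, unless something else is named; a barrier is counted from the complex of the two partners. Bond orders are Wiberg bond orders in the IAO basis.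

I watch the four bonds around H9 and H4. In the calculation, 1% into the stretch of the path in which the bonds change, the electronic energy at B3LYP-D3(BJ)/def2-SVP in the gas phase stands at 6.7 kcal/mol above the complex of the two partners; H4-O1 is 1.69 Å long (bond order 0.10), H9-C5 is 2.02 Å long (0.07), H4-N4 is 1.04 Å long (0.80), B9-H9 is 1.23 Å long (0.89).

Now the top of the climb. Where is it? The transition state comes at 41% of the stretch of the path in which the bonds change. Judged by how far the bond changes have come, the transition state is early.

How high is it? The calculation finds a barrier of 11.0 kcal/mol in electronic energy above the complex of the two partners at B3LYP-D3(BJ)/def2-SVP in the gas phase. Right beside it stands a barrier of 15.0 kcal/mol in electronic energy above the complex of the two partners at ωB97M-V/def2-TZVP//B3LYP-D3(BJ)/def2-SVP in the gas phase.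

What do the four bonds look like up there? 41% into the stretch of the path in which the bonds change, the electronic energy at B3LYP-D3(BJ)/def2-SVP in the gas phase stands at 11.0 kcal/mol above the complex of the two partners; H4-O1 is 1.37 Å long (bond order 0.28), H9-C5 is 1.41 Å long (0.40), H4-N4 is 1.14 Å long (0.61), B9-H9 is 1.36 Å long (0.54). I compare them hydrogen by hydrogen. Around H9, at the transition state, B9-H9 and H9-C5 are about equally far along. Around H4, at the transition state, H4-O1 and H4-N4 are about equally far along. Between the two hydrogens, H9-C5 is further along than H4-O1 at the transition state.

Does the path break into stages? The path has a single stage.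

Past the top I keep my eye on the same four bonds. Each hydrogen has two neighbours to check. Which neighbour holds H9 now, and which holds H4?

49% into the stretch of the path in which the bonds change, the electronic energy at B3LYP-D3(BJ)/def2-SVP in the gas phase stands at 7.6 kcal/mol above the complex of the two partners; H4-O1 is 1.17 Å long (bond order 0.50), H9-C5 is 1.25 Å long (0.60), H4-N4 is 1.32 Å long (0.40), B9-H9 is 1.47 Å long (0.34). At 49% of that stretch the path is not yet at its end: the energy there lies 22.8 kcal/mol above the minimum at the product end of the path. The calculation gives a reaction energy of -15.2 kcal/mol in electronic energy between the minima at the two ends of the path at B3LYP-D3(BJ)/def2-SVP in the gas phase.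

Do the two bonds on H4 change together, or one after the other? Along the path H4-O1 and H4-N4 change together. H4-O1 is half changed at 48% of the stretch of the path in which the bonds change, and H4-N4 is half changed at 48% of that stretch.

Where do the two bonds on H9 stand on that same scale? B9-H9 is half changed at 43% of that stretch, and H9-C5 is half changed at 43% of that stretch.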